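`Fc1ccc([C:8]#[N+:2][O-:9])cc1.C[C:5](C=O)=[CH2:7]`

Two bonds have to be made in this case, C8-C5 and O9-C7, and none is broken outright. The partners are the nitrile oxide `Fc1ccc([C:8]#[N+:2][O-:9])cc1`, which carries a para-fluorophenyl group on C8, and the unsaturated aldehyde `C[C:5](C=O)=[CH2:7]`, whose C5 bears both a methyl group and the formyl group while C7 is an unsubstituted methylene end. In the product `C[C@@:5]1(C=O)[C:8](c2ccc(F)cc2)=[N:2][O:9][CH2:7]1` the atoms C8, N2, O9, C7 and C5 make up a five-membered ring. C5 has become a quaternary stereocentre. As drawn, C8-N2 drops to a double bond and C5-C7 drops to a single bond. The aryl group stays on C8 throughout, and the formyl group takes no part in the bond changes.

The drawn structures leave several matters open. How high is the barrier? Where on the path does the transition state lie? How far has each of the two new bonds come at the points that can be inspected? Does the ring close in a single passage, or is there a stop on the way? In the calculation the reacting atoms form a ring of five atoms at the transition state, and the aldehyde partner is s-trans.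

Two conventions are needed for what comes next. For the energies, the level is B3LYP-D3(BJ)/def2-SVP in the gas phase and the energies are given in electronic energy, unless something else is named; a barrier is counted from the complex of the two partners. For the bonds, by bond order is meant the Wiberg bond order in the IAO basis.

The path is best entered at its reactant end, where the thing to look at is the distance between each pair of atoms that must join. In the computed path, at 4% of the stretch of the path in which the bonds change the electronic energy at B3LYP-D3(BJ)/def2-SVP in the gas phase is 8.6 kcal/mol above the complex of the two partners, with C8-C5 at 2.67 Å (bond order 0.04), O9-C7 at 2.45 Å (0.08).

The next matter is the position of the top. According to the calculation, the transition state lies at 42% of the stretch of the path in which the bonds change. On the same question, judged by how far the bond changes have come, the transition state is early. The height of the top on the path's own surface is a 16.6 kcal/mol barrier in electronic energy above the complex of the two partners at B3LYP-D3(BJ)/def2-SVP in the gas phase. A single-point energy on the same geometries yields an 18.3 kcal/mol barrier in electronic energy above the complex of the two partners at ωB97M-V/def2-TZVP//B3LYP-D3(BJ)/def2-SVP in the gas phase.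

What can be shown about the two new bonds individually is limited to the place at which each reaches the midpoint of its change. For the carbon-carbon bond, C8-C5 is half changed at 59% of the stretch of the path in which the bonds change. For the carbon-oxygen bond, O9-C7 is half changed at 53% of that stretch. These two positions are what the calculation offers on this matter, and no further reading is attached to them in this discussion.

On the question of a stop along the way, the path runs in one stage.

It remains to inspect the product end. There the points of interest are the lengths of the two ring bonds that did not exist in the starting materials, and the energy relative to the starting complex. In the optimised path, at 98% of the stretch of the path in which the bonds change the electronic energy at B3LYP-D3(BJ)/def2-SVP in the gas phase is 18.0 kcal/mol below the complex of the two partners, with C8-C5 at 1.65 Å (bond order 0.86), O9-C7 at 1.50 Å (0.90).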